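`C[C:5](=O)[O:6]/[CH:2]=[N:3]/Cc1ccccc1`

N3-C5 has to be made and O6-C5 has to be broken in `C[C:5](=O)[O:6]/[CH:2]=[N:3]/Cc1ccccc1>>C[C:5](=O)[N:3](Cc1ccccc1)[CH:2]=[O:6]`. The step drawn here, read from left to right, is a Mumm rearrangement.

What does the molecule on the left contain? C5 is the carbonyl carbon of an acetyl group: it bears a methyl group and a doubly bonded oxygen, and its remaining bond goes to O6. O6 links C5 to C2. C2 carries one hydrogen and a double bond to N3. N3 bears a benzyl group, joined through its methylene carbon, and has no bond to C5.

How many molecules take part? One. N3 and C5 lie in the same molecule, joined through the path C5, O6, C2, N3.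

What happens to the two bonds between O6, C2 and N3? C2-O6 rises to a double bond. C2-N3 drops to a single bond. Neither of these two breaks: C2 keeps O6 and N3 as neighbours, and it keeps its hydrogen.

Which parts stand unchanged on both sides? The methyl group on C5, the doubly bonded oxygen on C5, and the benzyl group with its six-membered ring.

What is new on the right? The new bond N3-C5 puts the acetyl group on N3. O6 now stands on C2 alone, as the oxygen of a formyl group. N3 bears three carbon substituents, the acetyl, the formyl and the benzyl group, and the product is an imide.

On geometries from B3LYP-D3(BJ)/def2-SVP throughout: electronic energies in the gas phase, with barriers from the reactant at its lowest located minimum. -0.8 kcal/mol: by so much this step's barrier moves from B3LYP-D3(BJ)/def2-SVP, 22.7 kcal/mol, to B3LYP-D3(BJ)/def2-TZVP, 21.9 kcal/mol. The class's own record, 110 steps computed alike: a median move of -0.1 kcal/mol, eight of ten from -0.6 kcal/mol to +0.5 kcal/mol: this step lies under the lower end of that span. Between B3LYP-D3(BJ)/def2-SVP and B3LYP-D3(BJ)/def2-TZVP the class's median move is small, -0.1 kcal/mol: on a next step of this class computed alike it is the allowance that counts: 0.6 kcal/mol around the barrier at B3LYP-D3(BJ)/def2-SVP with the median added, as in eight of ten or more of these steps. For this step the sum is 22.6 kcal/mol and the barrier at B3LYP-D3(BJ)/def2-TZVP 21.9 kcal/mol: 0.7 kcal/mol apart, outside the allowance; without the median added the miss is 0.8 kcal/mol; this step is one of the 110 steps counted.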